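What the forecaster could see were the structures and the bonds that change; what it could not see was any number of the calculation. What do the structures themselves allow one to say? The step as drawn is `C[C:7](=O)[C:3](N)(O)[C:1](C)=[CH2:4]>>C[C:7](=O)[CH2:4]/[C:1](C)=[C:3](\N)O`. C3 carries an amino group and a hydroxy group, and it is bonded to C1 and to C7, the carbonyl carbon of an acetyl group. C1 bears a methyl group and is double-bonded to the terminal carbon C4. No hydrogen moves. C4-C7 forms and C3-C7 breaks, and C3-C1 rises to a double bond as C4-C1 drops to a single bond. So the acetyl group moves from C3 to C4 along a chain of three carbons.

What would such a shift cost? The forecaster reasoned that it should be costly, because C7 would have to bond to C3 and C4 at once with poor overlap. The forecaster expected the amino and hydroxy groups to ease this, since they should support positive or radical character on C3 as C3-C7 stretches. It reasoned that the acetyl carbonyl could accept electron density and lower the cost somewhat. The forecaster concluded that the barrier should lie above that of a simple pericyclic rearrangement and below that of a pure bond homolysis. The forecaster expected a nearly symmetric transition state with two partial bonds. C3-C7 should be somewhat shorter than C4-C7, because the groups on C3 should delay full cleavage. The forecaster judged that the transition state would be central.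

Each of these claims needs a number, and the first thing to ask is whether the path stops anywhere between its ends. The path runs in one stage. Before any height can be judged, the terms must be fixed: what follows is electronic energy at ωB97M-V/def2-TZVP on geometries from B3LYP-D3(BJ)/def2-SVP in the gas phase wherever nothing else is named, with each barrier counted from the minimum at the reactant end of the path. How do the two ends compare? The step comes with a -0.8 kcal/mol reaction energy in electronic energy between the minima at the two ends of the path at ωB97M-V/def2-TZVP//B3LYP-D3(BJ)/def2-SVP in the gas phase. And how high is the climb between them? The calculation gives a barrier in electronic energy above the minimum at the reactant end of the path at ωB97M-V/def2-TZVP//B3LYP-D3(BJ)/def2-SVP in the gas phase that comes to 58.3 kcal/mol. The blind forecast of 32.0 kcal/mol for the barrier in electronic energy above the minimum at the reactant end of the path at ωB97M-V/def2-TZVP//B3LYP-D3(BJ)/def2-SVP in the gas phase came out 26.3 kcal/mol too low.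

Next, the geometry of the saddle point. Where does the bond being made stand? The path ends with a C4-C7 distance of 1.53 Å at the product end of the path, and the saddle point has a C4-C7 distance of 1.88 Å at the transition state. The forecast of 2.25 Å for C4-C7 came out 0.37 Å too long. And the bond being broken? The path starts from a C3-C7 distance of 1.56 Å at the reactant end of the path, and the optimised structure at the saddle point has a C3-C7 distance of 1.85 Å at the transition state. The forecast of 2.15 Å for C3-C7 came out 0.30 Å too long. Set side by side, C4-C7 at the transition state, 1.88 Å, and C3-C7, 1.85 Å, are about the same.

Distances are one measure; how much of each bond exists at that point? A definition has to come first: by bond order is meant the Wiberg bond order in the IAO basis, by charge the IAO charge, at B3LYP-D3(BJ)/def2-SVP. The saddle point carries a C4-C7 bond order of 0.53 at the transition state and a C3-C7 bond order of 0.49. The two remaining bonds of the frame show a C3-C1 bond order of 1.12 and a C4-C1 bond order of 1.21. Measured against the ends of the path, C4-C7 has covered 55% of the way to its product bond order, and C3-C7 has covered 46% of the way to its product bond order. The two forming and breaking bonds have made 51% of their change in bond order on average, with a synchronicity of 0.92 at the transition state. Where, then, does the saddle point stand on the path? The blind forecast that the transition state would be central holds: the transition state is central.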